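`C[N:10]1[C:7](=[O:3])[C:8](=[O:5])[CH:2]=[C:1]1c1cccc(C#N)c1`

The ring of the reactant has five members, N10, C7, C8, C2 and C1, and its substituents are a methyl group on N10, the carbonyl oxygen O3 on C7, the carbonyl oxygen O5 on C8, one hydrogen on C2, and on C1 a phenyl ring with a cyano group at its meta position. The reaction as drawn is `C[N:10]1[C:7](=[O:3])[C:8](=[O:5])[CH:2]=[C:1]1c1cccc(C#N)c1>>C/[N:10]=[C:1](\c1cccc(C#N)c1)[CH:2]=[C:8]=[O:5].[C-:7]#[O+:3]`. The step drawn here, read from left to right, is a loss of carbon monoxide from a pyrrole-2,3-dione to an imidoylketene. The two carbonyl groups stand side by side, with C7 bonded to N10, C8 and O3, and C8 bonded to C7, C2 and O5. N10 links C7 to C1, the carbon that holds the aryl group, and C2-C1 is the one ring bond drawn double. Two bonds break in the step, N10-C7 and C7-C8, and these are the two bonds that hold C7 in the ring. C7 and O3 end up as carbon monoxide, a separate molecule drawn with a triple bond between them, a formal negative charge on C7 and a formal positive charge on O3. The organic product is an open chain. In it, N10-C1 rises to a double bond, C2-C1 drops to a single bond, and C8-C2 rises to a double bond. C8 now has two neighbours, C2 and O5, and forms the ketene end of the chain. B3LYP-D3(BJ)/def2-SVP, gas phase, for energies, geometries and harmonic frequencies alike; in this class one molecule passes through the saddle point, and both barriers count from the reactant at its lowest located minimum. Vibrations keep half a quantum each even at absolute zero: the zero-point energy; its change on the way to the saddle point goes into the barrier. For this step the calculation gives 44.7 kcal/mol in electronic energy and 41.2 kcal/mol with zero-point energy: its correction is -3.5 kcal/mol. Four in five of 220 counted steps of the class show a correction from -3.7 kcal/mol to -3.2 kcal/mol, median -3.5 kcal/mol; this step's correction lies inside that range. A margin of 0.3 kcal/mol around the electronic barrier less 3.5 kcal/mol took in at least four in five of these steps: keep it for a further step. Applied here the rule yields 41.2 kcal/mol, the calculation 41.2 kcal/mol; that leaves 0.0 kcal/mol, which is inside the margin.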